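`C[C:5](=[CH2:6])[C-:4](C#N)[N+:9](C)=[CH2:2]`

The reacting chain of the open species runs through five heavy atoms. C4 bears the formal negative charge and a cyano group, and it is bonded to both N9 and C5. N9 bears the formal positive charge and a methyl group, and it is double-bonded to the methylene carbon C2. C5 bears a methyl group and is double-bonded to the methylene carbon C6. The step as drawn is `C[C:5](=[CH2:6])[C-:4](C#N)[N+:9](C)=[CH2:2]>>C[C:5]1=[C:4](C#N)[N:9](C)[CH2:2][CH2:6]1`. The product is a five-membered ring with one nitrogen. Reading across the arrow, the new bond C2-C6 forms. C4-C5 rises to a double bond, N9-C2 drops to a single bond, and C5-C6 drops to a single bond. The formal charges on C4 and N9 are gone in the product, where N9 is a neutral nitrogen bonded to C2, C4 and its methyl group. The cyano group stays on C4, and the methyl group stays on C5.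

As drawn, from left to right, this step is a 1,5-electrocyclisation of a C-vinyl azomethine ylide.

How high is the saddle point on the way to this ring? And what number does that same saddle point carry in each kind of energy? What follows is electronic energy at ωB97M-V/def2-TZVP on geometries from B3LYP-D3(BJ)/def2-SVP in the gas phase, with each barrier counted from the reactant at its lowest located minimum, wherever nothing else is named. For this step, the calculation gives a barrier of 12.4 kcal/mol above the reactant at its lowest located minimum, in electronic energy at ωB97M-V/def2-TZVP//B3LYP-D3(BJ)/def2-SVP in the gas phase. Zero-point energy comes in next, and the step then shows a barrier of 11.7 kcal/mol above the reactant at its lowest located minimum, in electronic energy with zero-point energy at ωB97M-V/def2-TZVP//B3LYP-D3(BJ)/def2-SVP in the gas phase. The next kind of energy brings a barrier of 11.4 kcal/mol above the reactant at its lowest located minimum, in enthalpy at ωB97M-V/def2-TZVP//B3LYP-D3(BJ)/def2-SVP in the gas phase. At B3LYP-D3(BJ)/def2-SVP in the gas phase, enthalpy in place of electronic energy moves the barrier, counted from the reactant at its lowest located minimum, by 1.0 kcal/mol: the two values count as about the same.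

The free energy of activation is the difference in Gibbs free energy between the saddle point and the reactant, the quantity that enters the rate constant of a step. With every vibration treated as harmonic, the step has a barrier of 12.0 kcal/mol above the reactant at its lowest located minimum, in free energy (harmonic, 1 atm) at ωB97M-V/def2-TZVP//B3LYP-D3(BJ)/def2-SVP in the gas phase. The treatment of the low modes is the next choice, and it leads to a barrier of 11.8 kcal/mol above the reactant at its lowest located minimum, in free energy (low modes after Grimme, 1 atm) at ωB97M-V/def2-TZVP//B3LYP-D3(BJ)/def2-SVP in the gas phase. At B3LYP-D3(BJ)/def2-SVP in the gas phase, free energy (low modes after Grimme, 1 atm) in place of electronic energy moves the barrier, counted from the reactant at its lowest located minimum, by 0.6 kcal/mol: the two values count as about the same. The standard state is the remaining choice. On a molar footing, the harmonic treatment yields a barrier of 12.0 kcal/mol above the reactant at its lowest located minimum, in free energy (harmonic, 1 M) at ωB97M-V/def2-TZVP//B3LYP-D3(BJ)/def2-SVP in the gas phase. The treatment after Grimme yields a barrier of 11.8 kcal/mol above the reactant at its lowest located minimum, in free energy (low modes after Grimme, 1 M) at ωB97M-V/def2-TZVP//B3LYP-D3(BJ)/def2-SVP in the gas phase.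

How much energy separates the open species from the ring? The path shows a -36.3 kcal/mol reaction energy between the minima at the two ends of the path, in electronic energy at B3LYP-D3(BJ)/def2-SVP in the gas phase. The step has a -41.7 kcal/mol reaction energy between the minima at the two ends of the path, in electronic energy at ωB97M-V/def2-TZVP//B3LYP-D3(BJ)/def2-SVP in the gas phase.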